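`CCC(=O)[C:3]1=[C:4](C)[CH2:9][S@@:5](=O)[O:1][CH2:6]1`

Look first at who sits where. The six-membered ring holds C3, C4, C9, S5, O1 and C6. C3 and C4 share the ring double bond; C3 carries a propanoyl group and C4 a methyl group. C9 is a methylene next to sulfur S5, which also carries an oxygen outside the ring, and C6 is a methylene next to ring oxygen O1. The step as drawn is `CCC(=O)[C:3]1=[C:4](C)[CH2:9][S@@:5](=O)[O:1][CH2:6]1>>CCC(=O)[C:3]([C:4](C)=[CH2:9])=[CH2:6].O=[S:5]=[O:1]`. The step drawn here, read from left to right, is a retro-hetero-Diels-Alder loss of sulfur dioxide from a sultine to a diene.

The ring has to come apart in two places: C9-S5 breaks and C6-O1 breaks. In the same step C3-C6 and C9-C4 each rise to a double bond, C4-C3 drops to a single bond, and O1-S5 gains double-bond character. The reacting atoms form a ring of six in the transition state, which is endo.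

The forecaster reasoned that the step would give up two sigma bonds and would gain two strong pi bonds and a very stable small molecule. It expected the reaction to be uphill in electronic energy. The forecaster argued that the propanoyl group would leave the sultine less strongly bound, so the barrier should be lower and the reaction less uphill than for a plain diene. The forecaster thought that conjugation of the new double bond with the ketone would pull the reaction energy down further.

Now the height of the climb. Here the level is ωB97M-V/def2-TZVP//B3LYP-D3(BJ)/def2-SVP in the gas phase, energies are told in electronic energy and a barrier is measured from the reactant at its lowest located minimum, save where something else is named. For the saddle point the calculation gives a barrier of 21.2 kcal/mol above the reactant at its lowest located minimum, in electronic energy at ωB97M-V/def2-TZVP//B3LYP-D3(BJ)/def2-SVP in the gas phase. On that figure, the blind forecast of 22.0 kcal/mol for the barrier in electronic energy above the reactant at its lowest located minimum at ωB97M-V/def2-TZVP//B3LYP-D3(BJ)/def2-SVP in the gas phase came out 0.8 kcal/mol too high, which counts as a hit.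

That is one number for one saddle point, and other kinds of energy give others. Counting zero-point energy, the same saddle point stands at a barrier of 19.4 kcal/mol above the reactant at its lowest located minimum, in electronic energy with zero-point energy at ωB97M-V/def2-TZVP//B3LYP-D3(BJ)/def2-SVP in the gas phase. Enthalpy gives a barrier of 19.6 kcal/mol above the reactant at its lowest located minimum, in enthalpy at ωB97M-V/def2-TZVP//B3LYP-D3(BJ)/def2-SVP in the gas phase. Harmonic free energy comes to a barrier of 19.4 kcal/mol above the reactant at its lowest located minimum, in free energy (harmonic, 1 atm) at ωB97M-V/def2-TZVP//B3LYP-D3(BJ)/def2-SVP in the gas phase, and the change of standard state gives a barrier of 19.4 kcal/mol above the reactant at its lowest located minimum, in free energy (harmonic, 1 M) at ωB97M-V/def2-TZVP//B3LYP-D3(BJ)/def2-SVP in the gas phase. The treatment of low modes after Grimme gives each vibration an entropy between that of a harmonic oscillator and that of a free rotor, closer to the rotor the softer the vibration, and leaves zero-point energy and enthalpy harmonic. With that treatment the figure is a barrier of 19.3 kcal/mol above the reactant at its lowest located minimum, in free energy (low modes after Grimme, 1 atm) at ωB97M-V/def2-TZVP//B3LYP-D3(BJ)/def2-SVP in the gas phase, and the other standard state gives a barrier of 19.3 kcal/mol above the reactant at its lowest located minimum, in free energy (low modes after Grimme, 1 M) at ωB97M-V/def2-TZVP//B3LYP-D3(BJ)/def2-SVP in the gas phase.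

Now the geometries stay put and the method changes. On the geometries optimised at B3LYP-D3(BJ)/def2-SVP, the saddle point's and those of the minima on both sides, the barrier in electronic energy above the reactant at its lowest located minimum in the gas phase comes to 16.9 kcal/mol at B3LYP-D3(BJ)/def2-SVP, 16.5 kcal/mol at B3LYP-D3(BJ)/6-31G(d), 19.1 kcal/mol at PBE0-D3(BJ)/def2-TZVP and 21.2 kcal/mol at ωB97M-V/def2-TZVP. Taken one at a time against the method that made the geometries, in electronic energy in the gas phase, the change from B3LYP-D3(BJ)/def2-SVP to B3LYP-D3(BJ)/6-31G(d)//B3LYP-D3(BJ)/def2-SVP moves the barrier, counted from the reactant at its lowest located minimum, by 0.4 kcal/mol: the two values count as about the same. In electronic energy in the gas phase, the change from B3LYP-D3(BJ)/def2-SVP to PBE0-D3(BJ)/def2-TZVP//B3LYP-D3(BJ)/def2-SVP raises the barrier, counted from the reactant at its lowest located minimum, by 2.2 kcal/mol.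

Solvent comes last. Taking acetonitrile, the barrier, counted from the reactant at its lowest located minimum, moves by 0.7 kcal/mol on the way from the gas phase into a conductor-like polarizable continuum model of acetonitrile, at B3LYP-D3(BJ)/def2-SVP, in electronic energy: the two values count as about the same. The second acetonitrile model has it that the barrier, counted from the reactant at its lowest located minimum, rises by 1.1 kcal/mol on the way from the gas phase into the SMD (solvation model based on density) continuum model of acetonitrile, at B3LYP-D3(BJ)/def2-SVP, in electronic energy. Taking toluene, the barrier, counted from the reactant at its lowest located minimum, moves by 0.4 kcal/mol on the way from the gas phase into a conductor-like polarizable continuum model of toluene, at B3LYP-D3(BJ)/def2-SVP, in electronic energy: the two values count as about the same. The second toluene model has it that the barrier, counted from the reactant at its lowest located minimum, moves by 0.9 kcal/mol on the way from the gas phase into the SMD (solvation model based on density) continuum model of toluene, at B3LYP-D3(BJ)/def2-SVP, in electronic energy: the two values count as about the same.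

That leaves the question of where the step leads. The path ends at a 3.8 kcal/mol reaction energy between the minima at the two ends of the path, in electronic energy at ωB97M-V/def2-TZVP//B3LYP-D3(BJ)/def2-SVP in the gas phase. The same two ends show a 5.5 kcal/mol reaction energy between the minima at the two ends of the path, in electronic energy at B3LYP-D3(BJ)/def2-SVP in the gas phase. The separated products sit at a 9.8 kcal/mol reaction energy between the separate, relaxed molecules of the two sides, in electronic energy at ωB97M-V/def2-TZVP//B3LYP-D3(BJ)/def2-SVP in the gas phase. The blind forecast of 6.0 kcal/mol for the reaction energy in electronic energy between the separate, relaxed molecules of the two sides at ωB97M-V/def2-TZVP//B3LYP-D3(BJ)/def2-SVP in the gas phase came out 3.8 kcal/mol too low.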